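Question: for the cycloaddition `F/[CH:7]=[CH:2]/[CH:6]=[CH2:8].O=C1CCC[C:1](Cl)=[CH:5]1>>O=C1CCC[C@:1]2(Cl)[C@@H:7](F)[CH:2]=[CH:6][CH2:8][C@H:5]12`, how does the computed barrier depend on the level of theory when the structures are kept?

Start from the structures as drawn. The diene `[CH2:8]=[CH:6]/[CH:2]=[CH:7]/F` carries a fluorine on C7, one end of its four-carbon chain, while the other end, C8, is an unsubstituted methylene group. The partner `O=C1[CH:5]=[C:1](Cl)CCC1` is a six-membered ring ketone. Its ring double bond C5-C1 has the chlorine on C1, and C5 stands next to the carbonyl carbon. In the product `O=C1CCC[C@@:1]2(Cl)[C@@H:5]1[CH2:8][CH:6]=[CH:2][C@@H:7]2F` C8 is joined to C5 and C7 to C1, so a second six-membered ring is fused onto the ketone ring. Two bonds form: C8-C5 forms and C7-C1 forms. C8-C6 drops to a single bond, C2-C7 drops to a single bond, and C5-C1 drops to a single bond, while C6-C2 rises to a double bond. At the saddle point the reacting atoms form a ring of six atoms, and the approach is exo. The chlorine-bearing C1 and the fluorine-bearing C7 become neighbours in the new ring.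

The saddle point and the minima on both sides were optimised at B3LYP-D3(BJ)/def2-SVP; the other levels are single points on those structures. How high is the barrier, and what does each other level do to it? For the energies a convention is needed: unless something else is named, an energy here is an electronic energy at B3LYP-D3(BJ)/def2-SVP in the gas phase, and a barrier is counted from the separated molecules.

The shifts come before the barriers. For the M06-2X level, going from B3LYP-D3(BJ)/def2-SVP to M06-2X/6-31G(d)//B3LYP-D3(BJ)/def2-SVP, in electronic energy in the gas phase, raises the barrier, counted from the separated molecules, by 2.0 kcal/mol. For the ωB97X-D level, going from B3LYP-D3(BJ)/def2-SVP to ωB97X-D/6-311+G(d,p)//B3LYP-D3(BJ)/def2-SVP, in electronic energy in the gas phase, raises the barrier, counted from the separated molecules, by 6.9 kcal/mol.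

As for the barriers themselves, keeping the structures of the saddle point and of the minima on both sides as B3LYP-D3(BJ)/def2-SVP gave them, the barrier in electronic energy above the separated molecules in the gas phase is 17.2 kcal/mol at B3LYP-D3(BJ)/def2-SVP, 19.2 kcal/mol at M06-2X/6-31G(d) and 24.1 kcal/mol at ωB97X-D/6-311+G(d,p).

What of the reaction energy? The geometry's own level yields a reaction energy in electronic energy between the separate, relaxed molecules of the two sides at B3LYP-D3(BJ)/def2-SVP in the gas phase that comes to -41.7 kcal/mol. Next stands a reaction energy in electronic energy between the separate, relaxed molecules of the two sides at M06-2X/6-31G(d)//B3LYP-D3(BJ)/def2-SVP in the gas phase that comes to -47.6 kcal/mol. The remaining single point has a reaction energy in electronic energy between the separate, relaxed molecules of the two sides at ωB97X-D/6-311+G(d,p)//B3LYP-D3(BJ)/def2-SVP in the gas phase that comes to -43.4 kcal/mol.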